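A: The forecaster could see the structures and the bonds that change, and it could see no number of the calculation. The step as drawn is `N#Cc1ccc2c(c1)C[C@H](N(Cc1cc3c(c[c:3]1[Cl:1])nsn3)S(=O)(=O)c1ccccn1)CN2Cc1cncn1C.c1cc[c:7](cc1)[O-:9]>>C(c1cc2c(cc1)N(C[C@@H](N(S(=O)(=O)c1ccccn1)Cc1cc3nsnc3c[c:3]1[O:9][c:7]1ccccc1)C2)Cc1n(cnc1)C)#N.[Cl-:1]`.

B: What does the drawing give away?

A: In kind, the step is an attack of an anionic nucleophile at an aromatic carbon that bears a halogen. C3-O9 forms and C3-Cl1 breaks. O9 carries the negative charge of the phenoxide, and C3 is a carbon of the benzo ring fused to the thiadiazole.

B: How did the forecaster read that ring?

A: The forecaster reasoned that the thiadiazole made the ring poor in electrons. The forecaster judged the activation to be moderate for want of a nitro-type acceptor ortho or para to C3.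

B: And the nucleophile?

A: The forecaster thought phenoxide a weak nucleophile that had to give up much of its charge stabilisation to attack. It reasoned that in the gas phase the anion would be bound against the polarised carbon-hydrogen bonds of the imidazole, methylene and pyridyl sulfonyl groups. The forecaster concluded that losing some of that binding at the ring carbon would raise the barrier.

B: What did it picture at the saddle point?

A: The forecaster reasoned that a weak nucleophile would need close approach before the ring could accept charge. It expected the forming C3-O9 bond to be clearly longer than a finished aryl ether bond. It expected C3-Cl1 to be stretched, with the chloride having begun to leave and not finished.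

B: Now the calculation. What kind of numbers are these?

A: The source of the structures and energies is the neural network potential OrbMol v2. Counting starts at the partners' complex, with gas-phase electronic energy.

B: What is the energy of the whole step?

A: The computation returns a reaction energy of -18.4 kcal/mol between the minima at either end, where the products lie together as one complex.

B: And how high is the climb?

A: The computed step has a barrier that comes to 22.1 kcal/mol. The blind guess of 24.0 kcal/mol for the barrier lay 1.9 kcal/mol too high. Only one starting arrangement and conformer of the partners was followed.

B: Now the saddle point itself. What does it look like?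

A: Bond orders (Wiberg) and charges are those of GFN2-xTB. The saddle point shows a C3-O9 bond order of 0.51 at the transition state, a C3-Cl1 bond order of 0.88 and a C7-O9 bond order of 1.18.

B: Which lengths go with the forming bond?

A: The product has C3-O9 measuring 1.36 Å at the end of the path, and the saddle point has a C3-O9 separation of 1.75 Å at the saddle. The guess of 1.85 Å for C3-O9 ended up 0.10 Å too long.

B: And the bond that breaks?

A: The reactant has C3-Cl1 at 1.73 Å at the start of the path, and the computed saddle point has a C3-Cl1 distance of 1.81 Å in the transition state. The guess of 2.05 Å for C3-Cl1 proved 0.24 Å too long. The potential imitates ωB97M-V in def2-TZVPD. To agree with DFT on similar steps, the energy of the saddle point was lowered by three tenths of a kcal/mol.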